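Let us put the two molecules on the board and read them as drawn. In `CC[C:1]#[N+:8][N-:5]C` the chain of three reacting atoms runs from C1 through N8 to N5. The ethyl group sits on C1, the methyl group sits on N5, N8 carries the formal positive charge and N5 the formal negative one. In `C[C:6]#[C:3]Br` the triple bond joins C3, which carries the bromine, to C6, which carries a methyl group. Each end of the chain has to find a partner on the alkyne, and there are two ways of pairing them.

We call one of them the bromo-bearing carbon at nitrogen path. Here C1-C6 and N5-C3 form, as in `CC[C:1]#[N+:8][N-:5]C.C[C:6]#[C:3]Br>>CC[c:1]1[n:8][n:5](C)[c:3](Br)[c:6]1C`, and we arrive at `CC[c:1]1[n:8][n:5](C)[c:3](Br)[c:6]1C`. The other is the bromo-bearing carbon at carbon path. Here C1-C3 and N5-C6 form, as in `CC[C:1]#[N+:8][N-:5]C.C[C:6]#[C:3]Br>>CC[c:1]1[n:8][n:5](C)[c:6](C)[c:3]1Br`, and we arrive at `CC[c:1]1[n:8][n:5](C)[c:6](C)[c:3]1Br`. Two bonds form on each path, and each product has a five-membered ring holding C1, N8, N5, C3 and C6. On both paths C1-N8 and C3-C6 lose bond order as well.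

What would one expect from the structures alone? The forecaster reasoned that C1 would be the nucleophilic end of the chain and that it would seek the more electrophilic alkyne carbon. The forecaster judged that C3 would be that carbon, with the inductive pull of bromine outweighing its weak lone-pair donation. It reasoned that C6 would then go to N5, the less nucleophilic end. The forecaster argued that bromine would also sit more comfortably beside the ethyl-bearing C1 than beside the methyl-bearing N5. The forecaster expected that the bromo-bearing carbon at carbon path would have the lower barrier. The forecaster thought that bromine and methyl would polarise the triple bond weakly and that the two barriers would lie close.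

What follows is electronic energy at ωB97M-V/def2-TZVP on geometries from B3LYP-D3(BJ)/def2-SVP in the gas phase wherever nothing else is named, with each barrier counted from the separated molecules. On the order of the barriers, the blind forecast that the bromo-bearing carbon at carbon path would have the lower barrier holds: the barrier in electronic energy above the separated molecules at ωB97M-V/def2-TZVP//B3LYP-D3(BJ)/def2-SVP in the gas phase on the bromo-bearing carbon at carbon path, 7.2 kcal/mol, is lower than that on the bromo-bearing carbon at nitrogen path, 8.8 kcal/mol. The blind forecast of 2.0 kcal/mol for the gap by which the bromo-bearing carbon at carbon path would lie below the other, both barriers taken in electronic energy above the separated molecules at ωB97M-V/def2-TZVP//B3LYP-D3(BJ)/def2-SVP in the gas phase, came out 0.4 kcal/mol too large, which counts as a hit.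

Now we walk each path up to its saddle point. Bond orders are Wiberg bond orders in the IAO basis, at B3LYP-D3(BJ)/def2-SVP. On the bromo-bearing carbon at nitrogen path the reacting atoms form a ring of five atoms, and the optimised structure has 2.43 Å for C1-C6 and 2.42 Å for N5-C3 at the transition state of the bromo-bearing carbon at nitrogen path. C1-C6 stands at 15% of its change in bond order, and N5-C3 stands at 14% of its change in bond order. C1-C6 and N5-C3 are about equally far along at the transition state of the bromo-bearing carbon at nitrogen path.

We turn to the bromo-bearing carbon at carbon path, with its own pair of new bonds to watch. Its saddle point has 2.38 Å for C1-C3 and 2.52 Å for N5-C6 at the transition state of the bromo-bearing carbon at carbon path. C1-C3 stands at 15% of its change in bond order, and N5-C6 stands at 13% of its change in bond order. C1-C3 and N5-C6 are about equally far along at the transition state of the bromo-bearing carbon at carbon path.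

With both saddle points on the board, we can write the gap beside them: the barrier in electronic energy above the separated molecules at ωB97M-V/def2-TZVP//B3LYP-D3(BJ)/def2-SVP in the gas phase of the bromo-bearing carbon at nitrogen path lies 1.6 kcal/mol above that of the bromo-bearing carbon at carbon path. The bromo-bearing carbon at carbon path is favoured over the bromo-bearing carbon at nitrogen path, of the paths computed. As for where the saddle points stand along the way from reactants to products, the transition state is early in both paths.

What about the two products? Here the calculation has this comparison: the reaction energy in electronic energy between the separate, relaxed molecules of the two sides at ωB97M-V/def2-TZVP//B3LYP-D3(BJ)/def2-SVP in the gas phase on the bromo-bearing carbon at carbon path, -118.3 kcal/mol, is lower than that on the bromo-bearing carbon at nitrogen path, -115.6 kcal/mol. One more look, at the level that supplied the geometries: the barrier in electronic energy above the separated molecules at B3LYP-D3(BJ)/def2-SVP in the gas phase on the bromo-bearing carbon at carbon path, 3.8 kcal/mol, is lower than that on the bromo-bearing carbon at nitrogen path, 5.7 kcal/mol.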